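Groups at the reacting atoms in `C[CH:7]=[N+:9]=[N-:6].C/[CH:5]=[CH:4]/C=O>>C[C@H:7]1[N:9]=[N:6][C@H:5](C)[C@H:4]1C=O`: a methyl group and one hydrogen on C7, a methyl group and one hydrogen on C5, the aldehyde group and one hydrogen on C4. As drawn, from left to right, this step is a 1,3-dipolar cycloaddition of a diazo compound to an alkene. On the left, diazoethane has C7 as its diazo carbon, N9 as the central nitrogen with the formal positive charge, and N6 as the terminal nitrogen with the formal negative charge. Its partner is trans-crotonaldehyde, with the C4-C5 double bond between the methyl group and the aldehyde group. On the right stands one neutral molecule, a five-membered ring running C7, N9, N6, C5, C4. New bonds: C7-C4 forms, and N6-C5 forms. Nothing breaks outright. C7-N9 drops to a single bond, and C4-C5 drops to a single bond. The ring's aldehyde carbon hangs on C4, whose ring neighbours C7 and C5 each bear a methyl group.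

By reaction energy is meant the difference between the separate, relaxed molecules of the two sides; all energies are electronic energies in the gas phase; both levels are run on one set of geometries, from B3LYP-D3(BJ)/def2-SVP. This step's reaction energy is -30.4 kcal/mol at B3LYP-D3(BJ)/def2-SVP and -25.7 kcal/mol at B3LYP-D3(BJ)/def2-TZVP: a shift of +4.7 kcal/mol. For this class (719 counted steps), the shift has a median of +4.7 kcal/mol, eight of ten from +3.8 kcal/mol to +6.3 kcal/mol; this step, one of those counted, lies inside that span. With a further step of this class in hand, the reaction energy at B3LYP-D3(BJ)/def2-TZVP is estimated as the one at B3LYP-D3(BJ)/def2-SVP plus 4.7 kcal/mol, with a margin of 1.6 kcal/mol (how far that span reaches from its median); the margin tells how well the one level can stand in for the other in this class, not how accurate either is. On this step -30.4 kcal/mol plus 4.7 kcal/mol gives -25.7 kcal/mol, which is the value computed at B3LYP-D3(BJ)/def2-TZVP to the tenth. With the geometries unchanged, a better level, ωB97M-V/def2-TZVP, gives this step a reaction energy of -36.8 kcal/mol.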